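`COC(=O)[C:3]#[N+:9][N-:4]C.C[C:7]#[C:1]Br`

Two bonds have to be made here: C3-C7 forms and N4-C1 forms. Nothing is marked as breaking. The partners are `COC(=O)[C:3]#[N+:9][N-:4]C`, in which C3, N9 and N4 stand in a row with the ester group on C3 and a methyl group on N4, and `C[C:7]#[C:1]Br`, whose C1 carries the bromine and whose C7 carries a methyl group. C3 and N4 are the two ends of the three-atom unit, C7 and C1 are joined to each other, so a ring closes, and the product is `COC(=O)c1nn(C)c(Br)c1C`. At the saddle point the reacting atoms form a ring of five atoms.

What has to be known before any height is quoted? The convention: barriers are counted from the separated molecules; unless something else is named they are given in electronic energy, in the gas phase, at B3LYP-D3(BJ)/def2-SVP. That level is also the one at which the saddle point and the minima were optimised; every other level is a single point on those structures.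

How high is the barrier at the geometry's own level? The calculation finds a barrier of 5.9 kcal/mol in electronic energy above the separated molecules at B3LYP-D3(BJ)/def2-SVP in the gas phase.

What does the other functional return with the same basis set? The single points yield a barrier of 6.1 kcal/mol in electronic energy above the separated molecules at PBE0-D3(BJ)/def2-SVP//B3LYP-D3(BJ)/def2-SVP in the gas phase.

And with the triple-zeta basis set? Here the result is a barrier of 8.7 kcal/mol in electronic energy above the separated molecules at PBE0-D3(BJ)/def2-TZVP//B3LYP-D3(BJ)/def2-SVP in the gas phase.

A sceptic also asks what lies on the far side of the saddle point. The geometry's own level has a -116.1 kcal/mol reaction energy in electronic energy between the separate, relaxed molecules of the two sides at B3LYP-D3(BJ)/def2-SVP in the gas phase. The second level comes out with a -126.2 kcal/mol reaction energy in electronic energy between the separate, relaxed molecules of the two sides at PBE0-D3(BJ)/def2-SVP//B3LYP-D3(BJ)/def2-SVP in the gas phase. The third level supplies a -119.0 kcal/mol reaction energy in electronic energy between the separate, relaxed molecules of the two sides at PBE0-D3(BJ)/def2-TZVP//B3LYP-D3(BJ)/def2-SVP in the gas phase.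

How far does each barrier stand from that of the geometry's own level? In electronic energy in the gas phase, the change from B3LYP-D3(BJ)/def2-SVP to PBE0-D3(BJ)/def2-SVP//B3LYP-D3(BJ)/def2-SVP moves the barrier, counted from the separated molecules, by 0.3 kcal/mol, which counts as about the same. In electronic energy in the gas phase, the change from B3LYP-D3(BJ)/def2-SVP to PBE0-D3(BJ)/def2-TZVP//B3LYP-D3(BJ)/def2-SVP raises the barrier, counted from the separated molecules, by 2.8 kcal/mol.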